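The bonds to be made and broken can be read from `COC[C:2]#[N+:7][N-:5]/[CH:3]=[CH:9]/C>>COC[C:2]1=[N:7][N:5]=[CH:3][C@H:9]1C`: one new bond has to be made, C2-C9, and no bond has to be broken outright. C2 is the carbon of the C2-N7 triple bond, drawn with a formal positive charge on N7 and a formal negative charge on N5, and C9 is the methyl-bearing end of the C3-C9 double bond. C3-C9 drops to a single bond and N5-C3 rises to a double bond, while C2-N7 is drawn triple on the left and double on the right. The product carries a five-membered ring of C2, N7, N5, C3 and C9, with the methoxymethyl group on C2, the methyl group on C9 and both formal charges gone. As drawn, from left to right, this step is a 1,5-electrocyclisation of an N-vinyl nitrile imine.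

The saddle point of this step and the minima on both sides were optimised at B3LYP-D3(BJ)/def2-SVP, and every other level named here is a single point on those geometries. Two questions are open. How high does the saddle point stand above the reactant, and what separates the reactant from the product in energy? And how far do these numbers differ from one level to the next? The setting, unless another is named: electronic energy, B3LYP-D3(BJ)/def2-SVP, the gas phase, with a barrier measured from the reactant at its lowest located minimum. The calculation yields a barrier of 16.8 kcal/mol above the reactant at its lowest located minimum, in electronic energy at B3LYP-D3(BJ)/def2-SVP in the gas phase. For the whole step it comes to a reaction energy that comes to -36.2 kcal/mol between the reactant and the product, each at its lowest located minimum, in electronic energy at B3LYP-D3(BJ)/def2-SVP in the gas phase.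

The next level is B3LYP-D3(BJ)/def2-TZVP, which keeps the functional and changes the basis set. On those geometries the step has a barrier of 16.3 kcal/mol above the reactant at its lowest located minimum, in electronic energy at B3LYP-D3(BJ)/def2-TZVP//B3LYP-D3(BJ)/def2-SVP in the gas phase. The step as a whole stands at a reaction energy that comes to -36.6 kcal/mol between the reactant and the product, each at its lowest located minimum, in electronic energy at B3LYP-D3(BJ)/def2-TZVP//B3LYP-D3(BJ)/def2-SVP in the gas phase. With B3LYP-D3(BJ)/def2-SVP as the reference, B3LYP-D3(BJ)/def2-TZVP//B3LYP-D3(BJ)/def2-SVP moves the barrier, counted from the reactant at its lowest located minimum, by no more than 0.5 kcal/mol, in electronic energy in the gas phase: the two values count as about the same.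

PBE0-D3(BJ)/def2-SVP then changes the functional and keeps the basis set of the geometry. On the same geometries the step has a barrier of 16.5 kcal/mol above the reactant at its lowest located minimum, in electronic energy at PBE0-D3(BJ)/def2-SVP//B3LYP-D3(BJ)/def2-SVP in the gas phase. The step as a whole stands at a reaction energy that comes to -40.9 kcal/mol between the reactant and the product, each at its lowest located minimum, in electronic energy at PBE0-D3(BJ)/def2-SVP//B3LYP-D3(BJ)/def2-SVP in the gas phase. With B3LYP-D3(BJ)/def2-SVP as the reference, PBE0-D3(BJ)/def2-SVP//B3LYP-D3(BJ)/def2-SVP moves the barrier, counted from the reactant at its lowest located minimum, by no more than 0.3 kcal/mol, in electronic energy in the gas phase: the two values count as about the same.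

The remaining two levels change functional and basis set at once. On those geometries, M06-2X/6-31G(d) gives a barrier of 16.2 kcal/mol above the reactant at its lowest located minimum, in electronic energy at M06-2X/6-31G(d)//B3LYP-D3(BJ)/def2-SVP in the gas phase. The step as a whole stands at a reaction energy that comes to -46.3 kcal/mol between the reactant and the product, each at its lowest located minimum, in electronic energy at M06-2X/6-31G(d)//B3LYP-D3(BJ)/def2-SVP in the gas phase. With B3LYP-D3(BJ)/def2-SVP as the reference, M06-2X/6-31G(d)//B3LYP-D3(BJ)/def2-SVP moves the barrier, counted from the reactant at its lowest located minimum, by no more than 0.6 kcal/mol, in electronic energy in the gas phase: the two values count as about the same. Last, on the same geometries, ωB97X-D/6-311+G(d,p) gives a barrier of 15.4 kcal/mol above the reactant at its lowest located minimum, in electronic energy at ωB97X-D/6-311+G(d,p)//B3LYP-D3(BJ)/def2-SVP in the gas phase. The step as a whole stands at a reaction energy that comes to -46.0 kcal/mol between the reactant and the product, each at its lowest located minimum, in electronic energy at ωB97X-D/6-311+G(d,p)//B3LYP-D3(BJ)/def2-SVP in the gas phase. With B3LYP-D3(BJ)/def2-SVP as the reference, ωB97X-D/6-311+G(d,p)//B3LYP-D3(BJ)/def2-SVP gives a barrier, counted from the reactant at its lowest located minimum, that is 1.4 kcal/mol lower, in electronic energy in the gas phase.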